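The question: in `CC(C)(C)[C:2]#[N+:3][S-:5].C[C:7]1=[CH:4]C1>>CC(C)(C)[C:2]1=[N:3][S:5][C@H:4]2C[C@@:7]12C`, which bonds are new on the product side, which bonds change, and what sits at the reacting atoms?

The step drawn here, read from left to right, is a 1,3-dipolar cycloaddition of a nitrile sulfide to an alkene.

A tert-butyl group sits on C2, the carbon end of the nitrile sulfide `CC(C)(C)[C:2]#[N+:3][S-:5]`. In this molecule C2 is triple-bonded to N3 and N3 is joined to S5, with the formal positive charge on N3 and the formal negative charge on S5. The alkene `C[C:7]1=[CH:4]C1` is a cyclopropene: C7 carries a methyl group, C4 carries one hydrogen, a double bond joins C7 and C4, and a methylene carbon links the two. The product `CC(C)(C)[C:2]1=[N:3][S:5][C@H:4]2C[C@@:7]12C` carries no formal charges and has a five-membered ring fused to a three-membered ring. Two bonds form: C2-C7 joins the carbon bearing the tert-butyl group to the carbon bearing the methyl group, and S5-C4 joins the sulfur to the carbon bearing the hydrogen. C2-N3 drops to a double bond. C7-C4 drops to a single bond. Neither of these two is lost, and no bond is gone outright. C4 and C7 are stereocentres in the product as drawn.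

Only the level of the energy changes: the geometries are those of B3LYP-D3(BJ)/def2-SVP; a reaction energy is the difference between the separate, relaxed molecules of the two sides; electronic energies in the gas phase are used throughout. The reaction energy of this step is -65.9 kcal/mol at B3LYP-D3(BJ)/def2-SVP, -73.2 kcal/mol at ωB97M-V/def2-TZVP: the reaction energy shifts by -7.3 kcal/mol. For this class (792 counted steps), the same change of level shifts the reaction energy by -7.6 kcal/mol in the median, by -9.4 kcal/mol to -6.3 kcal/mol in eight of ten; among those counted, this step lies inside that span. For a further step of this class, take 7.6 kcal/mol off the value at B3LYP-D3(BJ)/def2-SVP, and the result estimates its reaction energy at ωB97M-V/def2-TZVP, give or take 1.8 kcal/mol (how far the span above reaches from its median); the margin tells how well the one level can stand in for the other in this class, not how accurate either is. Worked on this step, -65.9 kcal/mol less 7.6 kcal/mol makes -73.5 kcal/mol; the value computed at ωB97M-V/def2-TZVP is -73.2 kcal/mol; the difference, 0.3 kcal/mol, is inside the margin.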